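Bonds to make and break in `C[C:8]1=[C:3](c2ccccc2)[N:6](C)[C:2](=[O:7])[C:1]1=O>>C[C:8](/[C:3](c1ccccc1)=[N:6]/C)=[C:1]=O.[C-:2]#[O+:7]`: N6-C2 and C2-C1 break, and four others change order. As drawn, from left to right, this step is a loss of carbon monoxide from a pyrrole-2,3-dione to an imidoylketene.

The reactant, `C[C:8]1=[C:3](c2ccccc2)[N:6](C)[C:2](=[O:7])[C:1]1=O`, is built on a five-membered ring of N6, C2, C1, C8 and C3. N6 is the ring nitrogen and carries a methyl group. C2 is a carbonyl carbon bearing O7, and it is bonded to N6 on one side and to C1 on the other. C1 is the second carbonyl carbon, with an oxygen that has no label of its own in this scheme. C8 carries a methyl group, C3 carries a phenyl group, and the ring's one carbon-carbon double bond joins C8 and C3. C3 closes the ring through its bond to N6.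

Both bonds that break end at C2, so C2 and O7 leave the ring as one unit. No bond forms here between atoms that were unlinked in the reactant. What leaves is carbon monoxide, `[C-:2]#[O+:7]`, in which C2-O7 rises to a triple bond. The other product, `C[C:8](/[C:3](c1ccccc1)=[N:6]/C)=[C:1]=O`, is an open chain. N6-C3 rises to a double bond, which puts a carbon-nitrogen double bond between the methyl-bearing N6 and the phenyl-bearing C3. C8-C3 drops to a single bond. C1-C8 rises to a double bond, and C1 now has double bonds on both sides, one to C8 and one to its oxygen.

Counted from the reactant at its lowest located minimum: electronic energies, gas phase, geometries from B3LYP-D3(BJ)/def2-SVP throughout. This step's barrier reads 50.7 kcal/mol at B3LYP-D3(BJ)/def2-SVP and 45.5 kcal/mol at B3LYP-D3(BJ)/def2-TZVP, a move by -5.2 kcal/mol. For that change the class's median is -4.9 kcal/mol over 84 steps computed alike; eight of ten lie between -5.8 kcal/mol and -4.6 kcal/mol; this step lies inside that span. A next step of this class computed alike: its barrier at B3LYP-D3(BJ)/def2-SVP plus the class's median, give or take 0.9 kcal/mol, is what to expect at B3LYP-D3(BJ)/def2-TZVP: it held in eight of ten or more of these steps. This step's own sum, 45.8 kcal/mol, misses its barrier at B3LYP-D3(BJ)/def2-TZVP by 0.3 kcal/mol: within the allowance.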